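How high is the barrier of this step, and which number should I quote when someone asks for it?

Start with the drawing: `CCC/[C:9](C)=[S+:7]/[O-:5].CCOC(=O)[C:3]#[CH:6]>>CCC[C@:9]1(C)[S:7][O:5][C:3](C(=O)OCC)=[CH:6]1`. On the left, C9 carries a methyl group and a propyl group and is double-bonded to S7, which bears the formal positive charge. S7 also carries O5, which bears the formal negative charge. In the alkyne, C3 carries the ester group and C6 carries a hydrogen. On the right, C9-C6 and O5-C3 are new bonds, and C9-S7 drops to a single bond. The product holds a ring of five atoms: C9, S7, O5, C3 and C6.

As drawn, from left to right, this step is a 1,3-dipolar cycloaddition of a sulfine (a thiocarbonyl oxide) to an alkyne.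

From the structures alone, the ester group should drain electron density from the triple bond and lower its empty orbital. The forecaster expected the filled orbital of the sulfine to meet that empty orbital. It concluded that the encounter should be reasonably easy. The forecaster reasoned that one alkyne pi bond and the sulfine pi system would be traded for a new carbon-carbon bond and a new carbon-oxygen bond. It expected the remaining alkene to gain from conjugation with the ester group. It also expected the weak sulfur-oxygen single bond in the ring to temper that gain. It concluded that the reaction should release a great deal of energy.

Let us fix a convention: the level is ωB97M-V/def2-TZVP//B3LYP-D3(BJ)/def2-SVP in the gas phase and the energies are given in electronic energy, unless something else is named; a barrier is counted from the separated molecules. The calculation places this saddle point at a barrier of 22.2 kcal/mol in electronic energy above the separated molecules at ωB97M-V/def2-TZVP//B3LYP-D3(BJ)/def2-SVP in the gas phase. The blind forecast of 16.0 kcal/mol for the barrier in electronic energy above the separated molecules at ωB97M-V/def2-TZVP//B3LYP-D3(BJ)/def2-SVP in the gas phase lies 6.2 kcal/mol under the calculated value.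

That same saddle point can be quoted in other kinds of energy. Adding the vibrational zero point brings us to a barrier of 22.8 kcal/mol in electronic energy with zero-point energy above the separated molecules at ωB97M-V/def2-TZVP//B3LYP-D3(BJ)/def2-SVP in the gas phase. Enthalpy is the next kind, with a barrier of 22.5 kcal/mol in enthalpy above the separated molecules at ωB97M-V/def2-TZVP//B3LYP-D3(BJ)/def2-SVP in the gas phase. Free energy comes after that, and here we arrive at a barrier of 35.7 kcal/mol in free energy (harmonic, 1 atm) above the separated molecules at ωB97M-V/def2-TZVP//B3LYP-D3(BJ)/def2-SVP in the gas phase. The treatment of the low modes gives a barrier of 36.8 kcal/mol in free energy (low modes after Grimme, 1 atm) above the separated molecules at ωB97M-V/def2-TZVP//B3LYP-D3(BJ)/def2-SVP in the gas phase.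

The standard state is the reference at which every species is taken to stand when a free energy is quoted; for dissolved molecules it is a fixed concentration instead of a fixed pressure. On that reference, the harmonic treatment gives a barrier of 33.8 kcal/mol in free energy (harmonic, 1 M) above the separated molecules at ωB97M-V/def2-TZVP//B3LYP-D3(BJ)/def2-SVP in the gas phase. The low-mode treatment on the same reference gives a barrier of 34.9 kcal/mol in free energy (low modes after Grimme, 1 M) above the separated molecules at ωB97M-V/def2-TZVP//B3LYP-D3(BJ)/def2-SVP in the gas phase.

Now change the method. With the saddle point and the minima on both sides kept as optimised at B3LYP-D3(BJ)/def2-SVP, the barrier in electronic energy above the separated molecules in the gas phase comes to 11.2 kcal/mol at B3LYP-D3(BJ)/def2-SVP, 19.3 kcal/mol at B3LYP-D3(BJ)/def2-TZVP, 10.4 kcal/mol at PBE0-D3(BJ)/def2-SVP, 24.6 kcal/mol at ωB97X-D/def2-TZVP and 22.2 kcal/mol at ωB97M-V/def2-TZVP. Take the shifts one at a time. Going from B3LYP-D3(BJ)/def2-SVP to B3LYP-D3(BJ)/def2-TZVP//B3LYP-D3(BJ)/def2-SVP, in electronic energy in the gas phase, raises the barrier, counted from the separated molecules, by 8.0 kcal/mol. Next, going from B3LYP-D3(BJ)/def2-SVP to PBE0-D3(BJ)/def2-SVP//B3LYP-D3(BJ)/def2-SVP, in electronic energy in the gas phase, moves the barrier, counted from the separated molecules, by 0.9 kcal/mol, which counts as about the same. Then, going from B3LYP-D3(BJ)/def2-SVP to ωB97X-D/def2-TZVP//B3LYP-D3(BJ)/def2-SVP, in electronic energy in the gas phase, raises the barrier, counted from the separated molecules, by 13.4 kcal/mol.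

Solvent models come last. Going from the gas phase to a conductor-like polarizable continuum model of acetonitrile at B3LYP-D3(BJ)/def2-SVP, in electronic energy, raises the barrier, counted from the separated molecules, by 1.6 kcal/mol. Next, going from the gas phase to the SMD (solvation model based on density) continuum model of acetonitrile at B3LYP-D3(BJ)/def2-SVP, in electronic energy, raises the barrier, counted from the separated molecules, by 1.1 kcal/mol. Finally, going from the gas phase to the SMD (solvation model based on density) continuum model of toluene at B3LYP-D3(BJ)/def2-SVP, in electronic energy, moves the barrier, counted from the separated molecules, by 1.0 kcal/mol, which counts as about the same.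

Now to where the step leads. The step has a reaction energy of -47.1 kcal/mol in electronic energy between the minima at the two ends of the path at ωB97M-V/def2-TZVP//B3LYP-D3(BJ)/def2-SVP in the gas phase. It also has a reaction energy of -55.0 kcal/mol in electronic energy between the minima at the two ends of the path at B3LYP-D3(BJ)/def2-SVP in the gas phase. The calculation adds a reaction energy of -51.9 kcal/mol in electronic energy between the separate, relaxed molecules of the two sides at ωB97M-V/def2-TZVP//B3LYP-D3(BJ)/def2-SVP in the gas phase. The blind forecast of -36.0 kcal/mol for the reaction energy in electronic energy between the separate, relaxed molecules of the two sides at ωB97M-V/def2-TZVP//B3LYP-D3(BJ)/def2-SVP in the gas phase lies 15.9 kcal/mol over the calculated value.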